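`C/[N+:6]([CH2-:3])=[CH:7]\[C:1](C)=O.c1cc([C:4]#[CH:2])co1`

Take C7-C2 and C3-C4, the two bonds that have to be made, with no bond broken outright, and find their atoms in the step as drawn: `C/[N+:6]([CH2-:3])=[CH:7]\[C:1](C)=O.c1cc([C:4]#[CH:2])co1>>C[N:6]1[CH2:3][C:4](c2ccoc2)=[CH:2][C@H:7]1[C:1](C)=O`. The step drawn here, read from left to right, is a 1,3-dipolar cycloaddition of an azomethine ylide to an alkyne. What do you have on the left? The first molecule is the ylide: N6 carries a methyl group, a single bond to the methylene carbon C3 and a double bond to C7, with a formal positive charge on N6 and a formal negative charge on C3. What sits on C7? One hydrogen and an acetyl group, attached through its carbonyl carbon C1. The second molecule is the alkyne, with C2 at its end bearing a hydrogen and C4 bearing a furan ring, joined through a ring carbon that has no bond to the ring oxygen. Now read the right side. The two new bonds close a ring of five atoms, N6, C3, C4, C2 and C7, and C2-C4 drops to a double bond. The double bond from N6 to C7 is a single bond in the product, both formal charges are gone, and C7, bonded to N6, C1, C2 and a hydrogen, is a stereocentre. The barriers told here are electronic energies, all at B3LYP-D3(BJ)/def2-SVP; each barrier stands above the separated molecules; a solvent model enters by single points alone, on the geometries optimised in the gas phase. This step's barrier is 3.1 kcal/mol in the gas phase and 4.4 kcal/mol in a conductor-like polarizable continuum model of toluene; that makes a shift of +1.3 kcal/mol. With 208 steps of this class counted, the median of the shifts is +1.5 kcal/mol, and +1.0 kcal/mol to +1.8 kcal/mol is the span of eight in ten; this step is one of the counted; it lies within that span. Where a further step of this class comes in, the estimate of the barrier in the conductor-like model of toluene is the value in the gas phase plus 1.5 kcal/mol; the margin on that is 0.5 kcal/mol (so far does the span reach from its median); the margin is as wide as the shift scatters in the class and says nothing of a model's accuracy. Carried out on this step, the rule gives 3.1 kcal/mol plus 1.5 kcal/mol, that is 4.6 kcal/mol, beside 4.4 kcal/mol computed in the conductor-like model of toluene, so that 0.2 kcal/mol lies between the two, inside the margin; with nothing added the gap would be 1.3 kcal/mol.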